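`CC(C)(C)Oc1ccc(-[c:4]2[n:7][s:5][c:2](=O)[o:8]2)cc1`

Start with what sits where on the drawing. The reactant is a five-membered ring with a para tert-butoxyphenyl group on it. That aryl group stands on C4, which also carries N7 and O8. C2 bears the carbonyl oxygen and is joined to O8 and S5. The step as drawn is `CC(C)(C)Oc1ccc(-[c:4]2[n:7][s:5][c:2](=O)[o:8]2)cc1>>CC(C)(C)Oc1ccc([C:4]#[N+:7][S-:5])cc1.O=[C:2]=[O:8]`. The step drawn here, read from left to right, is a loss of carbon dioxide from a 1,3,4-oxathiazol-2-one to a nitrile sulfide. Two bonds break, C4-O8 and S5-C2.

The forecaster reasoned that a ring like this would come apart only with heat, and it guessed a figure for the barrier on that ground. The two bonds should not break at the same moment, the forecaster argued. As C4-O8 stretched, positive character would gather on C4, and the para tert-butoxy group should feed electron density toward it. Breaking S5-C2 first would place charge on sulfur and the carbonyl carbon with no comparable help. So C4-O8 should lengthen ahead of S5-C2. With products expected above the reactant, the transition state should lie somewhat past the midpoint. The forecaster reasoned that uneven breaking would keep it from looking like the products, and it concluded that the transition state would be central. The forecaster assumed a single saddle point and no intermediate, which would make the path one stage.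

Now to the calculation. Unless something else is named, an energy here is an electronic energy at B3LYP-D3(BJ)/def2-SVP in the gas phase, and a barrier is counted from the minimum at the reactant end of the path. By bond order is meant the Wiberg bond order in the IAO basis, by charge the IAO charge. On the way up, the bonds to watch are C4-O8 and S5-C2. At 26% of the stretch of the path in which the bonds change the electronic energy at B3LYP-D3(BJ)/def2-SVP in the gas phase is 25.9 kcal/mol above the minimum at the reactant end of the path, with C4-O8 at 1.80 Å (bond order 0.60), S5-C2 at 1.99 Å (0.79).

How high is the pass? The calculation arrives at a 32.9 kcal/mol barrier in electronic energy above the minimum at the reactant end of the path at B3LYP-D3(BJ)/def2-SVP in the gas phase. Beside it stands a 39.9 kcal/mol barrier in electronic energy above the minimum at the reactant end of the path at ωB97M-V/def2-TZVP//B3LYP-D3(BJ)/def2-SVP in the gas phase. The blind forecast of 33.0 kcal/mol for the barrier in electronic energy above the minimum at the reactant end of the path at B3LYP-D3(BJ)/def2-SVP in the gas phase came out 0.1 kcal/mol too high, which counts as a hit.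

Where does the transition state lie? The transition state comes at 47% of the stretch of the path in which the bonds change. The blind forecast that the transition state would be central does not hold: judged by how far the bond changes have come, the transition state is late.

Do C4-O8 and S5-C2 change together or one after the other? The forecast that C4-O8 would change before S5-C2 along the path holds: along the path S5-C2 lags behind C4-O8. C4-O8 reaches half of its change at 31% of the stretch of the path in which the bonds change, while S5-C2 reaches half of its change at 49% of that stretch. On the shape of the path, the blind forecast that the path would run in one stage holds: the path has a single stage.

Over the pass, C4-O8 and S5-C2 are again the bonds to look at. At 76% of the stretch of the path in which the bonds change the electronic energy at B3LYP-D3(BJ)/def2-SVP in the gas phase is 25.9 kcal/mol above the minimum at the reactant end of the path, with C4-O8 at 2.35 Å (bond order 0.05), S5-C2 at 2.45 Å (0.25). The point at 76% of that stretch is not the path's end: its energy stands 17.4 kcal/mol above the minimum at the product end of the path. The calculation gives a reaction energy in electronic energy between the minima at the two ends of the path at B3LYP-D3(BJ)/def2-SVP in the gas phase that comes to 8.5 kcal/mol.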